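Start with what the drawing shows, and take nothing else on trust. In `[H]/[N:4]=[C:5](\C#N)[NH:3][CH2:9][CH3:1]` the carbon C5 carries three things: a cyano group, the imine nitrogen N4 with its one hydrogen, and the amine nitrogen N3. N3 bears an ethyl group, with C9 bound to N3 and the methyl carbon C1 at the end of the chain. H1 is one of the hydrogens on C1.

The products are `[CH2:1]=[CH2:9]` and `N#C[C+:5]([NH2:4])[NH-:3]`. Reading one side against the other, C9-N3 breaks and C1-H1 breaks, while N4-H1 forms. N4-C5 drops to a single bond, and C1-C9 rises to a double bond, which is the ethene. The other fragment keeps the cyano group on C5 and is drawn with a positive formal charge on C5 and a negative one on N3. At the saddle point the reacting atoms form a ring of six atoms: C1, H1, N4, C5, N3 and C9.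

What has to be known before any energy is quoted? The convention: what follows is electronic energy at B3LYP-D3(BJ)/def2-SVP in the gas phase wherever nothing else is named, with each barrier counted from the minimum at the reactant end of the path.

How high is the barrier at the level that found the geometries? The optimised saddle point stands at a barrier of 52.7 kcal/mol in electronic energy above the minimum at the reactant end of the path at B3LYP-D3(BJ)/def2-SVP in the gas phase. And where do the products end up? The calculation finds a reaction energy of 21.9 kcal/mol in electronic energy between the minima at the two ends of the path at B3LYP-D3(BJ)/def2-SVP in the gas phase.

One number is one answer, and a sceptic keeps asking. What is left when the dispersion term is taken away? A single point then yields a barrier of 53.2 kcal/mol in electronic energy above the minimum at the reactant end of the path at B3LYP/def2-SVP//B3LYP-D3(BJ)/def2-SVP in the gas phase, with a reaction energy of 20.6 kcal/mol in electronic energy between the minima at the two ends of the path at B3LYP/def2-SVP//B3LYP-D3(BJ)/def2-SVP in the gas phase. As for the term itself, at B3LYP-D3(BJ)/def2-SVP, in electronic energy, the D3(BJ) dispersion term moves the barrier, counted from the minimum at the reactant end of the path, by 0.5 kcal/mol, which counts as about the same.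

What of the remaining level, which differs in two respects at once? There the single points come out as a barrier of 56.9 kcal/mol in electronic energy above the minimum at the reactant end of the path at M06-2X/def2-TZVP//B3LYP-D3(BJ)/def2-SVP in the gas phase. For the products they return a reaction energy of 21.1 kcal/mol in electronic energy between the minima at the two ends of the path at M06-2X/def2-TZVP//B3LYP-D3(BJ)/def2-SVP in the gas phase. How does that barrier stand against the first one? Here going from B3LYP-D3(BJ)/def2-SVP to M06-2X/def2-TZVP//B3LYP-D3(BJ)/def2-SVP, in electronic energy in the gas phase, raises the barrier, counted from the minimum at the reactant end of the path, by 4.2 kcal/mol.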